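On the left of `CCOC(=O)/[CH:2]=[CH:3]/[O:9][CH2:6][C:7]#[CH:5]>>CCOC(=O)[C@H:2]([CH:5]=[C:7]=[CH2:6])[CH:3]=[O:9]`, an ester group sits on C2, C2 is double-bonded to C3, and C3 carries the ether oxygen O9. O9 is bonded to the methylene carbon C6, and C6 stands next to the alkyne carbons C7 and C5, with C5 at the open end. Reading across, C2-C5 forms and O9-C6 breaks. C3-O9 rises to a double bond and C2-C3 drops to a single bond. C6-C7 rises to a double bond, and the triple bond C7-C5 becomes a double bond of the allene.

The step drawn here, read from left to right, is a propargyl Claisen-type [3,3]-sigmatropic rearrangement to an allene.

At the transition state the reacting atoms form a ring of six atoms, and the ester carbonyl group is s-cis to the reacting C2-C3 double bond.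

The forecaster reasoned that the ester group should stabilise the reactant by conjugation through the double bond to O9. That conjugation would be lost at the transition state and in the product, which would raise the barrier. The forecaster thought that the ester should accept some negative charge as the bond at O9 begins to break, which would partly offset that loss. The alkyne was expected to be a second penalty, because forming an allene should cost more than forming an alkene. The forecaster concluded that the barrier should stand somewhat above that of an unsubstituted allyl vinyl ether. The new carbonyl bond should still carry the step downhill, and the forecaster reasoned that the allene and the lost conjugation would trim that gain.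

The level is ωB97M-V/def2-TZVP//B3LYP-D3(BJ)/def2-SVP in the gas phase and the energies are given in electronic energy, unless something else is named; a barrier is counted from the reactant at its lowest located minimum.

For the step as drawn, the calculation arrives at a barrier in electronic energy above the reactant at its lowest located minimum at ωB97M-V/def2-TZVP//B3LYP-D3(BJ)/def2-SVP in the gas phase that comes to 34.7 kcal/mol. The blind forecast of 31.0 kcal/mol for the barrier in electronic energy above the reactant at its lowest located minimum at ωB97M-V/def2-TZVP//B3LYP-D3(BJ)/def2-SVP in the gas phase was 3.7 kcal/mol too low.

The same saddle point can be quoted in several ways. Keeping the structures of the saddle point and of the minima on both sides as B3LYP-D3(BJ)/def2-SVP gave them, the barrier in electronic energy above the reactant at its lowest located minimum in the gas phase is 30.2 kcal/mol at B3LYP-D3(BJ)/def2-SVP, 35.4 kcal/mol at M06-2X/6-311+G(d,p), 35.3 kcal/mol at M06-2X/6-31G(d), 36.2 kcal/mol at M06-2X/def2-TZVP and 34.7 kcal/mol at ωB97M-V/def2-TZVP. Three of these values also have a shift of their own. Set against B3LYP-D3(BJ)/def2-SVP, M06-2X/6-31G(d)//B3LYP-D3(BJ)/def2-SVP raises the barrier, counted from the reactant at its lowest located minimum, by 5.1 kcal/mol, both in electronic energy in the gas phase. Likewise, set against B3LYP-D3(BJ)/def2-SVP, M06-2X/6-311+G(d,p)//B3LYP-D3(BJ)/def2-SVP raises the barrier, counted from the reactant at its lowest located minimum, by 5.2 kcal/mol, both in electronic energy in the gas phase. In the same way, set against B3LYP-D3(BJ)/def2-SVP, M06-2X/def2-TZVP//B3LYP-D3(BJ)/def2-SVP raises the barrier, counted from the reactant at its lowest located minimum, by 6.0 kcal/mol, both in electronic energy in the gas phase.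

The step ends at the aldehyde bearing the allene. The path closes with a -14.9 kcal/mol reaction energy in electronic energy between the minima at the two ends of the path at ωB97M-V/def2-TZVP//B3LYP-D3(BJ)/def2-SVP in the gas phase. Beside it stands a -15.0 kcal/mol reaction energy in electronic energy between the minima at the two ends of the path at B3LYP-D3(BJ)/def2-SVP in the gas phase. The calculation also reports a -15.7 kcal/mol reaction energy in electronic energy between the separate, relaxed molecules of the two sides at ωB97M-V/def2-TZVP//B3LYP-D3(BJ)/def2-SVP in the gas phase. The blind forecast of -11.0 kcal/mol for the reaction energy in electronic energy between the separate, relaxed molecules of the two sides at ωB97M-V/def2-TZVP//B3LYP-D3(BJ)/def2-SVP in the gas phase was 4.7 kcal/mol too high.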